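In the reaction as drawn, `C[c:7]1[n:3][cH:1][cH:9][n:10][n:5]1.CS[C:2](C)=[CH2:8]>>CS[C@@:2]1(C)[C@:7]2(C)[N:3]=[CH:1][C@@H:9]([N:10]=[N:5]2)[CH2:8]1`, C7 of the ring carries a methyl group, and C2 of the open-chain partner carries a methyl group and a methylthio group, attached through sulfur. As drawn, from left to right, this step is a Diels-Alder reaction of an azine with an alkene.

The azine `C[c:7]1[n:3][cH:1][cH:9][n:10][n:5]1` is a six-membered ring of three carbon and three nitrogen atoms, which runs C7, N3, C1, C9, N10, N5 and back to C7. C7 stands between N3 and N5, and C9 stands between C1 and N10. C1 and C9 each bear one hydrogen. C7 and C9 lie across the ring from each other, three bonds apart along either path, one path through N3 and C1, the other through N5 and N10. The alkene `[CH2:8]=[C:2](C)SC` has its double bond between C2 and C8: C8 is a methylene end with two hydrogens, and C2 bears no hydrogen.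

Two bonds form. The new bond C7-C2 joins the methyl-bearing ring carbon to the alkene carbon with the methylthio group, and the new bond C9-C8 joins the methylene end to the ring carbon with the hydrogen. C2-C8 drops to a single bond. In the ring, C7-N5, N10-C9, C7-N3 and C1-C9 each drop to a single bond, while N5-N10 and N3-C1 each rise to a double bond.

The product `CS[C@:2]1(C)[CH2:8][C@H:9]2[CH:1]=[N:3][C@:7]1(C)[N:5]=[N:10]2` is bicyclic, with C7 and C9 as bridgeheads linked by three two-atom bridges: N3-C1, N5-N10 and C2-C8. C7 now bears its methyl group, N3, N5 and C2; C9 bears its hydrogen, C1, N10 and C8.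

Barriers from the separated molecules, in electronic energy, in the gas phase, on geometries optimised at B3LYP-D3(BJ)/def2-SVP. At B3LYP-D3(BJ)/def2-SVP this step's barrier is 17.4 kcal/mol, at B3LYP-D3(BJ)/def2-TZVP 22.6 kcal/mol: a move by +5.2 kcal/mol. In its class, 221 steps computed alike, the same change comes to +4.3 kcal/mol in the median and to between +3.6 kcal/mol and +5.5 kcal/mol in eight of ten: this step lies inside that span. Add the class's median to a barrier at B3LYP-D3(BJ)/def2-SVP: in eight of ten or more of these steps the sum lay within 1.2 kcal/mol of the barrier at B3LYP-D3(BJ)/def2-TZVP; on a next step of the class allow for as much. On this step itself 17.4 kcal/mol with the median added gives 21.7 kcal/mol, 0.9 kcal/mol from the 22.6 kcal/mol at B3LYP-D3(BJ)/def2-TZVP: within that allowance.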